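I start with what is drawn. Methoxide, `C[O-:1]`, carries its negative charge on O1. The partner, `C[C:5]1=[CH:6]CC[C:9]1=[O:7]`, is a five-membered ring. C9 carries the carbonyl oxygen O7. C5 sits next to C9 and bears a methyl group. C6 is a ring carbon with one hydrogen, double-bonded to C5. In the product, `C[O:1][C@H:6]1CC[C:9]([O-:7])=[C:5]1C`, O1 is attached to C6 and the negative charge is drawn on O7.

So I write down the bond changes. O1-C6 forms. C6-C5 drops to a single bond. C5-C9 rises to a double bond. C9-O7 drops to a single bond.

Now, what would one expect from these structures? The forecaster reasoned that methoxide is a strong nucleophile. It expected an early saddle point, with charge starting to drain toward O7. A barrier clear of a difficult bond-forming step was expected. The forecaster argued that the new carbon-oxygen bond and the spreading of charge into the enolate should outweigh the lost pi bond and the lost solvation of O1. It expected a moderately downhill addition.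

Time to fix a convention before I quote anything: barriers are counted from the separated molecules; the geometries were optimised in that medium too; unless something else is named they are given in electronic energy, in a conductor-like polarizable continuum model of dimethyl sulfoxide, at ωB97M-V/def2-TZVP//B3LYP-D3(BJ)/ma-def2-SVP (with p functions on hydrogen). For the saddle point, I write down a -1.0 kcal/mol barrier in electronic energy above the separated molecules at ωB97M-V/def2-TZVP//B3LYP-D3(BJ)/ma-def2-SVP (with p functions on hydrogen) in a conductor-like polarizable continuum model of dimethyl sulfoxide. The blind forecast of 9.0 kcal/mol for the barrier in electronic energy above the separated molecules at ωB97M-V/def2-TZVP//B3LYP-D3(BJ)/ma-def2-SVP (with p functions on hydrogen) in a conductor-like polarizable continuum model of dimethyl sulfoxide lies 10.0 kcal/mol over the calculated value. Across the whole step, I have a reaction energy of -17.5 kcal/mol in electronic energy between the separate, relaxed molecules of the two sides at ωB97M-V/def2-TZVP//B3LYP-D3(BJ)/ma-def2-SVP (with p functions on hydrogen) in a conductor-like polarizable continuum model of dimethyl sulfoxide. The blind forecast of -10.0 kcal/mol for the reaction energy in electronic energy between the separate, relaxed molecules of the two sides at ωB97M-V/def2-TZVP//B3LYP-D3(BJ)/ma-def2-SVP (with p functions on hydrogen) in a conductor-like polarizable continuum model of dimethyl sulfoxide lies 7.5 kcal/mol over the calculated value.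

That settles the bare number. Next I go through the other kinds of energy, one at a time. Zero-point energy is the vibrational energy that a molecule keeps even in its lowest vibrational state. Adding it, I reach a 0.3 kcal/mol barrier in electronic energy with zero-point energy above the separated molecules at ωB97M-V/def2-TZVP//B3LYP-D3(BJ)/ma-def2-SVP (with p functions on hydrogen) in a conductor-like polarizable continuum model of dimethyl sulfoxide. Enthalpy is the next kind, and there I note a -0.1 kcal/mol barrier in enthalpy above the separated molecules at ωB97M-V/def2-TZVP//B3LYP-D3(BJ)/ma-def2-SVP (with p functions on hydrogen) in a conductor-like polarizable continuum model of dimethyl sulfoxide. On to free energy, where I note a 10.3 kcal/mol barrier in free energy (harmonic, 1 atm) above the separated molecules at ωB97M-V/def2-TZVP//B3LYP-D3(BJ)/ma-def2-SVP (with p functions on hydrogen) in a conductor-like polarizable continuum model of dimethyl sulfoxide. The treatment of low modes comes next, and it gives a 10.9 kcal/mol barrier in free energy (low modes after Grimme, 1 atm) above the separated molecules at ωB97M-V/def2-TZVP//B3LYP-D3(BJ)/ma-def2-SVP (with p functions on hydrogen) in a conductor-like polarizable continuum model of dimethyl sulfoxide. Now the standard state. The harmonic route gives an 8.5 kcal/mol barrier in free energy (harmonic, 1 M) above the separated molecules at ωB97M-V/def2-TZVP//B3LYP-D3(BJ)/ma-def2-SVP (with p functions on hydrogen) in a conductor-like polarizable continuum model of dimethyl sulfoxide. The low-mode route gives a 9.0 kcal/mol barrier in free energy (low modes after Grimme, 1 M) above the separated molecules at ωB97M-V/def2-TZVP//B3LYP-D3(BJ)/ma-def2-SVP (with p functions on hydrogen) in a conductor-like polarizable continuum model of dimethyl sulfoxide.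

One question remains: how does the electronic barrier depend on the level of theory? On the geometries optimised at B3LYP-D3(BJ)/ma-def2-SVP (with p functions on hydrogen), the saddle point's and those of the minima on both sides, the barrier in electronic energy above the separated molecules in a conductor-like polarizable continuum model of dimethyl sulfoxide comes to -0.2 kcal/mol at B3LYP-D3(BJ)/ma-def2-SVP (with p functions on hydrogen), -2.2 kcal/mol at B3LYP-D3(BJ)/def2-TZVP, -0.1 kcal/mol at M06-2X/def2-TZVP, 0.2 kcal/mol at ωB97X-D/def2-TZVP and -1.0 kcal/mol at ωB97M-V/def2-TZVP.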